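Before any number, ask what the forecaster could see and what it could not. It could see the reaction as drawn, `CC(=O)[C:8]#[N+:2][O-:5].C[C:9]#[C:3]C1OCCO1>>CC(=O)[c:8]1[n:2][o:5][c:9](C)[c:3]1C1OCCO1`, and it was told which bonds change. It could see no energy, no length and no bond order from the calculation. For the moment, you are in the same seat.

As drawn, from left to right, this step is a 1,3-dipolar cycloaddition of a nitrile oxide to an alkyne.

Partner A is `CC(=O)[C:8]#[N+:2][O-:5]`, which bears N2, O5 and C8, and partner B is `C[C:9]#[C:3]C1OCCO1`, which bears C3 and C9.

Read the drawing with me. C8 carries an acetyl group and is bonded to N2, and N2 is bonded to O5. On the other molecule, C3 carries a ring with two oxygens and C9 carries a methyl group. C8-C3 forms and O5-C9 forms, and a five-membered ring closes through C8, N2, O5, C9 and C3.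

Where on the path should the saddle point sit? The forecaster reasoned that two new sigma bonds should make the step strongly exothermic. It expected an early transition state with both forming bonds still long.

What about the two contacts? The forecaster argued that the acetyl group on C8 would pull density from the dipole and make C8 the electrophilic end. It reasoned that the methyl group on C9 would push density toward C3 and make C3 the more nucleophilic alkyne carbon. O5 was thought to be a poor bond-former toward carbon at long range. The forecaster concluded that C8-C3 should be the shorter contact and O5-C9 clearly the longer one.

And the height of the barrier? The forecaster reasoned that the two substituted ends of the alkyne would carry a cost. It expected the acetyl group to offset part of that cost. The forecaster assumed that some attraction would already be paid in at the preformed complex, and it guessed its barrier from these considerations.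

Now you can open the calculation. The saddle point on this path has a single imaginary frequency of 368i cm-1, and the path runs in one stage.

Take the carbon-carbon contact: the optimised structure has C8-C3 measuring 2.22 Å at the transition state, and the forecast of 2.20 Å for C8-C3 is 0.02 Å shorter than the calculated value and counts as a hit.

Over at the oxygen end you find O5-C9 measuring 2.49 Å. The forecast of 2.45 Å for O5-C9 is 0.04 Å shorter than the calculated value and counts as a hit.

For scale, the finished ring has C8-C3 measuring 1.43 Å at the product end of the path and O5-C9 measuring 1.36 Å.

How far have the bonds come at the saddle point? The bond orders are of Wiberg's kind, in the IAO basis and the charges are IAO charges, at B3LYP-D3(BJ)/def2-SVP. Along the path C8-C3 changes before O5-C9. The new contacts show C8-C3 with a bond order of 0.25 at the transition state and O5-C9 with a bond order of 0.15. Within the two partners you find N2-O5 with a bond order of 1.46, C8-N2 with a bond order of 2.06 and C3-C9 with a bond order of 2.55. C8-C3 stands at 21% of its change in bond order, and O5-C9 stands at 13% of its change in bond order. The two forming bonds have made 17% of their change in bond order on average. The blind forecast that the transition state would be early holds: the transition state is early.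

That leaves the energies. Unless something else is named, an energy here is an electronic energy at ωB97M-V/def2-TZVP on geometries from B3LYP-D3(BJ)/def2-SVP in the gas phase, and a barrier is counted from the complex of the two partners. Between the two ends of the path the step comes with a reaction energy of -82.6 kcal/mol in electronic energy between the minima at the two ends of the path at ωB97M-V/def2-TZVP//B3LYP-D3(BJ)/def2-SVP in the gas phase.

Now the climb itself: on the geometries optimised at B3LYP-D3(BJ)/def2-SVP, the saddle point's and those of the minima on both sides, the barrier in electronic energy above the complex of the two partners in the gas phase comes to 16.6 kcal/mol at B3LYP-D3(BJ)/def2-SVP, 14.2 kcal/mol at B3LYP-D3(BJ)/6-31G(d), 16.4 kcal/mol at PBE0-D3(BJ)/def2-SVP, 16.2 kcal/mol at PBE0-D3(BJ)/def2-TZVP and 18.7 kcal/mol at ωB97M-V/def2-TZVP. The blind forecast of 14.0 kcal/mol for the barrier in electronic energy above the complex of the two partners at ωB97M-V/def2-TZVP//B3LYP-D3(BJ)/def2-SVP in the gas phase lies 4.7 kcal/mol under the calculated value.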